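Bonds to make and break, read off `C=[CH:4]C.C[C:6](=O)[NH2:9]>>C=[C:4](C)[C:6](C)=O.[NH3:9]`: C6-C4 and N9-H4 form, C4-H4 and C6-N9 break. What changes in this step is this: a carbon-carbon bond forms, a hydrogen-nitrogen bond forms, a carbon-hydrogen bond breaks and a carbon-nitrogen bond breaks; the class of this step holds steps that start from two molecules, taken from a public data set and computed anew, that share one pattern of such changes with it. Membership goes by the changing bonds and by which of them share an atom, not by what else the molecules bear; the largest member has 10 non-hydrogen atoms.

One reactant, `C=[CH:4]C`, is propene. Its reacting carbon C4 is the middle carbon of the chain: it has a double bond to the methylene end, a single bond to the methyl group, and H4, the one hydrogen on that carbon. The other reactant, `C[C:6]([NH2:9])=O`, is acetamide. Its reacting carbon C6 is the carbonyl carbon, with a double bond to oxygen, a single bond to a methyl group and a single bond to the nitrogen N9, and it carries no hydrogen. N9 bears two hydrogens as drawn, and neither of these takes part in the bond changes. Four atoms react, C4 and H4 from propene, C6 and N9 from acetamide. At the saddle point they make up a ring of four atoms, in which C4 neighbours H4 and C6, and N9 neighbours H4 and C6. In the product `C=[C:4](C)[C:6](C)=O`, a ketone, C6-C4 is the new bond: C4 bears the carbonyl carbon where H4 stood, and C6 bears C4 where N9 stood. N9 now bears the former H4 as a third hydrogen, which makes the second product, `N`, ammonia.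

Measured from the separated molecules, the two barriers share one level, B3LYP-D3(BJ)/def2-SVP, which also gave geometries and harmonic frequencies; each gas counts as ideal, 1 atm, 298.15 K; in this class two molecules meet at the saddle point. Zero-point energy, thermal enthalpy and entropy all change on the way up; the first two changes, and minus the temperature times the third, make the electronic barrier a free energy of activation. This step's barrier is 69.4 kcal/mol in electronic energy and 80.5 kcal/mol in free energy: a correction of +11.1 kcal/mol. At the saddle point the two partners travel and tumble as one body; the free motion that is lost shows in the entropy term, +13.7 kcal/mol by itself. Counted over 130 of the class's steps, the correction has a median of +9.7 kcal/mol; the middle four fifths reach from +8.3 kcal/mol to +11.2 kcal/mol; the step told here lies inside that range. For a further step of the class: its electronic barrier plus 9.7 kcal/mol, margin 1.5 kcal/mol: enough in at least four of five counted steps. This step's own sum, 79.1 kcal/mol, misses the computed 80.5 kcal/mol by 1.4 kcal/mol: inside the margin.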